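Every bond, every ring and every group stands unchanged on both sides of this step, and start and end carry one drawing: `[c:9]1([c:8](ccc(C(=O)Nc2ccc(C(F)(F)F)cc2)[cH:2]1)[O:7]C)-[c:5]1[cH:6]ccc[c:10]1[OH:4]`. The moving part is the single bond C9-C5, which links two of the three rings. C9 belongs to the ring with the methoxy group and the amide carbonyl, and C5 belongs to the phenol ring, while the amide nitrogen leads on to a third ring with a trifluoromethyl group opposite that nitrogen. The motion is the passage of two joined aromatic rings through one plane. Around C9-C5, C10 bears a hydroxy group, C6 bears a hydrogen, C8 bears a methoxy group and C2 bears a hydrogen. Going through the plane brings C8 past C6 and C2 past C10. The neural network potential OrbMol v2 gave the energies and geometries.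

The forecaster began from the drawing and the motion alone and noted that this passage kept the two oxygens apart, with O7 crowding H6 and O4 crowding H2, which made it the easier of the two possible passages. Oxygen was small, the methyl of the methoxy group could point away from the biaryl bond toward the free ring position, and splaying bond angles could relieve much of the strain. The forecaster also took some of the steric cost to be offset by the conjugation retained in the flat form. The start, however, looked more stable than a plain twisted biaryl, for with both oxygens on the same side the hydroxyl hydrogen could reach O7 and close a hydrogen-bonded ring. Reaching the flat form broke that contact, and the forecaster added its loss to the steric cost to reach the barrier. The same hydrogen bond needed well-twisted rings yet pulled the oxygens together, which placed the twist somewhat below perpendicular. The distant amide and trifluoromethyl aryl part seemed to matter little.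

The answer now follows the path through the form it leaves, the transition state and the form it reaches. The potential mimics ωB97M-V with def2-TZVPD. The twist of one ring against the other moves from about 55° through 1° at the saddle point to about 55°. The forecast of 56° for the twist at the start was about 1° too wide. The torsion angle C8-C9-C5-C10 is -179° at the saddle point. In the form it leaves C9-C5 is 1.49 Å, at the transition state 1.51 Å, in the form it reaches 1.49 Å. The angle C2-C9-C5 is 120° at all three points. The two edges of the passage come next. At the transition state, where C8 meets C6, O7···H6 is down to 1.95 Å. On the edge where C2 faces C10, the closest contact at the transition state is H2···O4 at 1.91 Å. How high does the passage climb? Barriers start from the starting form, in gas-phase electronic energy. The path crosses a saddle point 8.6 kcal/mol above the start. One starting conformer lies behind the barrier. The guess for the barrier, 9.0 kcal/mol, turned out 0.4 kcal/mol too high. End minus start comes to 0.4 kcal/mol, and the two count as level. The passage with C8 facing C10 was not computed.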